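`C[C:9]1=[C:1](F)[CH2:2][N:8]=[N:4][CH2:5]1`

Two bonds have to break, C2-N8 and C5-N4. C2-C1 and C9-C5 rise to double bonds, C1-C9 drops to a single bond, and N4-N8 ends as the triple bond of a nitrogen molecule. Two reactants undergo this step: the fluoro member, `C[C:9]1=[C:1](F)[CH2:2][N:8]=[N:4][CH2:5]1`, and the isobutyl member, `C[C:9]1=[C:1](CC(C)C)[CH2:2][N:8]=[N:4][CH2:5]1`. They differ in the group on C1 and in nothing else.

What has to be known about that position? C1 is itself a reacting atom: it trades its double bond to C9 for one to C2. C2 carries C2-N8 and is bonded directly to C1, whereas C5 carries C5-N4 and is bonded to C9, at the opposite end of the diene unit. Three questions are open. Does the exchange of the group alter the barrier, and by how much? Does it touch C2-N8, the bond at its own end, and does C5-N4 stay as it was? What charge sits on C2 at the saddle point?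

For the energies, barriers are counted from the reactant at its lowest located minimum; unless something else is named they are given in electronic energy, in the gas phase, at ωB97M-V/def2-TZVP//B3LYP-D3(BJ)/def2-SVP. Set side by side, from the fluoro member to the isobutyl member the barrier in electronic energy above the reactant at its lowest located minimum at ωB97M-V/def2-TZVP//B3LYP-D3(BJ)/def2-SVP in the gas phase goes up by 1.9 kcal/mol, from 13.7 kcal/mol to 15.6 kcal/mol. And at the level used for the geometries? The barrier in electronic energy above the reactant at its lowest located minimum at B3LYP-D3(BJ)/def2-SVP in the gas phase for the isobutyl member, 12.8 kcal/mol, is higher than that for the fluoro member, 10.7 kcal/mol.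

A gap in energy leaves the structures unread, and the two saddle points still have to be examined. For what comes now, by bond order is meant the Wiberg bond order in the IAO basis, by charge the IAO charge, at B3LYP-D3(BJ)/def2-SVP. Where on the path do they stand? The transition state is early in both members.

How long is C2-N8, the bond beside the changed group? C2-N8 at the transition state of the isobutyl member, 1.84 Å, is shorter than that bond at the transition state of the fluoro member, 1.88 Å. And C5-N4, at the opposite end? C5-N4 at the transition state of the fluoro member, 1.80 Å, is shorter than that bond at the transition state of the isobutyl member, 1.84 Å.

Each member's own pair of bonds needs checking too. Within the fluoro member, C5-N4 at the transition state of the fluoro member, 1.80 Å, is shorter than C2-N8, 1.88 Å. Is one of the two bonds further along there? At the transition state of the fluoro member, C2-N8 and C5-N4 are about equally far along. What does the isobutyl member show? C2-N8 at the transition state of the isobutyl member, 1.84 Å, and C5-N4, 1.84 Å, are about the same, and C2-N8 and C5-N4 are about equally far along at the transition state of the isobutyl member.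

Where does each reaction end, once the nitrogen molecule and the diene have separated? The reaction energy in electronic energy between the separate, relaxed molecules of the two sides at ωB97M-V/def2-TZVP//B3LYP-D3(BJ)/def2-SVP in the gas phase for the isobutyl member, -34.6 kcal/mol, is higher than that for the fluoro member, -38.9 kcal/mol.

The charges remain to be checked. Among the reacting atoms away from C2, the two members are about the same in the charge on C5, the charge on N4 and the charge on N8, all at the transition state. What of C2 itself, the atom beside the group? The charge on C2 at the transition state of the isobutyl member, -0.22 e, is more positive than that at the transition state of the fluoro member, -0.26 e.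

Does the charge on C2 go along with the barrier in this pair?

In this pair the lower barrier in electronic energy above the reactant at its lowest located minimum at ωB97M-V/def2-TZVP//B3LYP-D3(BJ)/def2-SVP in the gas phase goes with the more negative charge on C2 at the transition state.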